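What the forecaster could see was the drawn reaction, `C=[C:9]1C[CH:7]1[CH:4]=[CH2:2].[H][H]>>C=[CH:9]C/[CH:7]=[CH:4]\[CH3:2]`, the list of bonds that change, and the method to be used. What it could not see was any length, bond order or energy. The drawing itself is plain enough. The reactant `[CH2:2]=[CH:4][CH:7]1C[C:9]1=C` is a three-membered ring that carries a methylene group on C9 and a vinyl group, C4 and C2, on C7. The second reactant is `[H][H]`. In the product `C=[CH:9]C/[CH:7]=[CH:4]\[CH3:2]` the ring is gone. C9-Ha forms and C2-Hb forms, while Ha-Hb breaks and C7-C9 breaks. In the drawn structures C2-C4 drops to a single bond and C7-C4 rises to a double bond. The six reacting atoms form a ring at the transition state.

From this the forecaster reasoned toward four commitments. It expected a large release of energy, since the small ring with its methylene group would open and two bonds from carbon to hydrogen would replace the bond of dihydrogen and one carbon-carbon single bond. The forecaster argued that such a release should place the transition state close to the reactants. On the barrier, the forecaster thought that dihydrogen without a metal or a polar partner would be hard to split. It reasoned that C9 would take on poorly stabilised vinyl-like character on ring opening. The forecaster judged that C7 would become allylic through the vinyl group, which should ease the cleavage. The forecaster concluded that the barrier should lie toward the bottom of the range it assumed for additions of this kind. For the geometry, the ring bond was expected to be moderately stretched. The contact between C2 and Hb was expected to remain long, because the forecaster thought that the terminal carbon would receive its hydrogen only as allylic density builds up.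

The RGD1 data set reports no path followed from this saddle point at a DFT level; it assigned the saddle point to this reaction with a trained classifier. The saddle point and the energies are the set's: electronic energies at B3LYP-D3/TZVP in the gas phase, each side as the set optimised it, each molecule on its own. Ours, at B3LYP-D3(BJ)/def2-SVP on the set's geometries, are the bond orders (Wiberg, IAO basis) and the IAO charges.

The geometry comes before the energies. In the optimised saddle point the breaking ring bond appears as C7-C9 measuring 1.73 Å at the transition state. On that distance, the forecast of 1.95 Å for C7-C9 is 0.22 Å longer than the calculated value. The contact at the vinyl terminus is found as C2-Hb measuring 1.70 Å. The forecast of 1.65 Å for C2-Hb is 0.05 Å shorter than the calculated value and counts as a hit. The remaining two distances of the six-atom ring are C9-Ha measuring 1.46 Å and Ha-Hb measuring 0.91 Å.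

The bond orders describe the same picture in another currency. For the two bonds to hydrogen, the bond order of C9-Ha at the transition state, 0.39, is larger than that of C2-Hb, 0.28. For the two bonds that break, the bond order of C7-C9 at the transition state, 0.63, is larger than that of Ha-Hb, 0.54. The two bonds of the vinyl unit that change their order stand as C2-C4 with a bond order of 1.57 at the transition state and C7-C4 with a bond order of 1.29. Expressed as shares of each bond's change between reactant and product, C9-Ha has made 41% of its change in bond order, and C2-Hb has made 30% of its change in bond order. For the breaking pair, Ha-Hb has made 46% of its change in bond order, and C7-C9 has made 34% of its change in bond order. On average the four forming and breaking bonds stand at 38% of their change in bond order. As to where the saddle point stands between the two sides, the blind forecast that the transition state would be early holds: this is an early transition state.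

The energies remain. The data set has a -51.1 kcal/mol reaction energy. For the back reaction it has a reverse barrier above the product that comes to 94.2 kcal/mol. In the forward direction the calculation yields a barrier above the separate reactants that comes to 43.1 kcal/mol. Against this figure, the blind forecast of 52.0 kcal/mol for the barrier lies 8.9 kcal/mol over the calculated value.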